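The forecaster thought at once of a single ring closure, with both new bonds made in one transition state. Let me set the structures down before I retell the rest. The reaction is `C[Si](C)(C)[N:1]=[N+:9]=[N-:2].N#C[CH:4]=[CH2:7]>>C[Si](C)(C)[N:1]1[N:9]=[N:2][CH2:7][C@H:4]1C#N`. For names, partner A is `C[Si](C)(C)[N:1]=[N+:9]=[N-:2]`, which bears N1, N2 and N9, and partner B is `[CH2:7]=[CH:4]C#N`, which bears C4 and C7. N1 carries the trimethylsilyl group. N2 is the outer nitrogen and is drawn with the negative formal charge. N9 sits between them. C4 carries the cyano group. C7 is the methylene end of the alkene. N1-C4 forms and N2-C7 forms, and the product is a ring of five atoms as drawn.

Now the reasoning I want to test. The forecaster mistook N2 for the nucleophilic end of the azide, which is really the substituted nitrogen N1, and reasoned that C7 is the carbon left poorest in electrons by the cyano group. On that footing, it reasoned that the pairing of these two ends should favour N2-C7. The forecaster expected N2-C7 to be the shorter of the two forming bonds at the saddle point. It expected N1-C4 to be the longer one, since C4 was thought to be less willing to accept a nitrogen.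

On the height of the climb, the forecaster argued that the cyano group should help through the acceptor orbital of the alkene. Still taking the outer nitrogen for the nucleophilic end, it thought that the silyl group would add some cost by weakening the nucleophilicity of that nitrogen. It assumed a further penalty for organising two molecules into a cyclic arrangement, counted from a weakly bound complex.

On the look of the saddle point, the forecaster pictured both forming bonds as still long against their final single-bond values. It pictured the alkene as already partly pyramidalised, so it guessed a position midway along the path.

That is all I carry forward. I go through the calculation one item at a time.

I start with geometry. I take the bond to the cyano-bearing carbon. The optimised saddle point has an N1-C4 distance of 2.12 Å at the transition state. For this bond, the forecast of 2.35 Å for N1-C4 is 0.23 Å longer than the calculated value. I note where it ends: the triazoline has an N1-C4 distance of 1.47 Å at the product end of the path.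

The other bond comes next, the one to the methylene end. Here the saddle point shows an N2-C7 distance of 1.98 Å at the transition state. The forecast of 2.05 Å for N2-C7 is 0.07 Å longer than the calculated value and counts as a hit. Side by side, N1-C4 at the transition state, 2.12 Å, is longer than N2-C7, 1.98 Å. The structure is a true saddle point with a single imaginary frequency of 464i cm-1.

Lengths alone do not tell me how much bonding is there. I need bond orders. A word on definitions: bond orders are Wiberg bond orders in the IAO basis and charges are IAO charges, at B3LYP-D3(BJ)/def2-SVP. By that measure, N1-C4 stands at 37% of its change in bond order at the transition state, and N2-C7 stands at 47% of its change in bond order. Averaging, the two forming bonds have made 42% of their change in bond order on average. Where does that put the saddle point along the path? On that question, the blind forecast that the transition state would be central holds: the saddle point is central.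

Now what does it cost to get there? I fix the convention: unless something else is named, an energy here is a free energy (low modes after Grimme, 1 atm) at M06-2X/def2-TZVP on geometries from B3LYP-D3(BJ)/def2-SVP in the gas phase, and a barrier is counted from the complex of the two partners. I look at the cost in parts. In the calculation, the 26.3 kcal/mol of electronic energy to distort partner A, the 9.7 kcal/mol of electronic energy to distort partner B and the electronic interaction energy of -22.6 kcal/mol between them add up to the barrier of 13.4 kcal/mol in electronic energy above the separated molecules at B3LYP-D3(BJ)/def2-SVP in the gas phase.

That number has its own starting point and its own kind of energy. I want the one that belongs to the convention I fixed. I commit to it as the last item. The computed climb comes out as a 29.0 kcal/mol barrier in free energy (low modes after Grimme, 1 atm) above the complex of the two partners at M06-2X/def2-TZVP//B3LYP-D3(BJ)/def2-SVP in the gas phase. Set against that value, the blind forecast of 27.0 kcal/mol for the barrier in free energy (low modes after Grimme, 1 atm) above the complex of the two partners at M06-2X/def2-TZVP//B3LYP-D3(BJ)/def2-SVP in the gas phase lies 2.0 kcal/mol under the calculated value and counts as a hit.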